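Bonds to account for in `O=[C:2]=[CH:9]F.COCC[CH:4]=[O:7]>>COCC[C@H:4]1[C@@H:9](F)[C:2](=O)[O:7]1`: C9-C4 and C2-O7 have to be made, and as drawn no bond has to break outright. C9-C2 drops to a single bond and C4-O7 drops to a single bond. As drawn, from left to right, this step is a [2+2] cycloaddition of a ketene with a carbonyl compound to a beta-lactone.

Now partner by partner, so I can rebuild this from the drawing later. The ketene is a short cumulated unit: an oxygen doubly bonded to C2, and C2 doubly bonded to C9. C9 carries one hydrogen and one fluorine, so the fluorine stands directly on a reacting atom. C2 carries nothing beyond its oxygen and C9. That oxygen has no label and takes part in no bond change; it is still a carbonyl oxygen in the product.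

The other partner is an aldehyde. C4 is doubly bonded to O7 and carries one hydrogen and a chain. Going out along the chain from C4: a methylene group, a second methylene group, then a methoxy group. So the atom next to C4 is a plain methylene carbon, and the ether oxygen stands two carbons out from C4. No chain atom appears among the bonds that change.

Each partner brings two adjacent atoms: C2 and C9 from the ketene, C4 and O7 from the aldehyde. The new links pair them crosswise, C9 with C4 and C2 with O7.

The product contains a four-membered ring. Walking round it: C4 to C9, C9 to C2, C2 to O7, O7 back to C4. C2 is now the lactone carbonyl carbon, bonded to its oxygen, to C9 and to O7. C9 keeps its fluorine and hydrogen and now has four neighbours. C4 keeps its hydrogen and the chain and also has four neighbours. Both C4 and C9 are stereocentres in the product as drawn, and they are directly bonded, so the fluorine and the methoxy-bearing chain sit on adjacent ring carbons.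

Question for the path: how far have C9-C4 and C2-O7 come at the saddle point?

Energies are electronic, at B3LYP-D3(BJ)/def2-SVP in the gas phase, counted from the complex of the two partners; how far a bond has come means the share made of its change in Wiberg bond order between the path's two ends. The step has a barrier of 17.7 kcal/mol and a reaction energy of -40.6 kcal/mol. The saddle point in numbers: C9-C4 2.48 Å (bond order 0.29) and C2-O7 1.58 Å (bond order 0.62). The 342 steps of its class, computed alike, have a median of 34% for how far the two forming bonds have come at the saddle point, and eight of ten lie between 29% and 41%; here it is 44% on the mean: this step lies over the upper end of that span. Up to a reaction energy of -30.7 kcal/mol, their median, these steps make up the more downhill half, with saddle points at a median of 32%; the other half at 36%: in this class the two halves do not part clearly; this step is of the more downhill half. Taken class by class, 87 classes computed alike: the classes' saddle points lie at a median of 27% in the third with the most downhill median reaction energies (-107.9 kcal/mol to -31.5 kcal/mol), 39% in the middle third, 51% in the third at the uphill end (-9.5 kcal/mol to +39.7 kcal/mol); this step's class, at -30.7 kcal/mol, belongs to the middle third; for related steps textbooks know this direction, the more downhill the earlier the saddle point, as the Hammond postulate.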